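`c1cc[cH:4][c:7]([c:11]1[Cl:3])-[c:5]1[n:2]c2C(=NS(=O)(N(C)c2[n:9][c:8]1-[c:10]1[cH:1]cccc1Cl)=O)N`

A: The chlorophenyl ring on C7 turns about C5-C7, on the six-membered ring that holds N2 and N9, and that ring is fused to the sulfonyl ring.

`c1cc[cH:4][c:7]([c:11]1[Cl:3])-[c:5]1[n:2]c2C(=NS(=O)(N(C)c2[n:9][c:8]1-[c:10]1[cH:1]cccc1Cl)=O)N`

B: What happens here is a biaryl-type turn through the plane.

A: Of the four atoms beside the axis, N2 is bare, C8 bears an aryl ring, C4 bears a hydrogen and C11 bears a chlorine.

B: A neural network potential named OrbMol v2 supplied both energies and geometries.

A: In the flat form C8 lines up with C4, and N2 with C11.

B: The forecaster, working blind from the drawing, took Cl3 facing bare N2 as a mild steric cost, with repulsion between the chlorine and nitrogen lone pairs added on top. It placed the main clash on the other side, where H4 had to press against the ipso carbon C10 and the pi face of the neighbouring ring, even though that ring stood well twisted and could swing away. It allowed little return from conjugation, only a slight gain for the electron-poor ring from donation by the aryl ring in the flat form. It also counted on splaying of the angles at C5 and C7 and on out-of-plane bending to relieve some strain. It therefore summed both sides and trimmed the total a little for relaxation and conjugation. For the start it pictured a ring far from flat, pushed out of plane by the ortho chlorine and the crowded neighbour, yet held short of perpendicular by stacking with the adjacent aryl ring and by residual conjugation.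

A: Now the calculation. The potential aims to copy ωB97M-V/def2-TZVPD.

B: How does the twist run along the path?

A: The twist about C5-C7 is about 65° in the starting form, 1° at the top of the barrier and about 55° in the final form. On the twist at the start the forecaster offered 60°, which is about 5° too narrow.

B: And across the ring?

A: The torsion C8-C5-C7-C11 measures 178° at the top of the barrier.

B: What about the axis and the angle at C5?

A: C5-C7 moves from 1.49 Å through 1.50 Å at the top of the barrier to 1.49 Å. At the top of the barrier the angle N2-C5-C7 comes to 117°; it is 118° in the starting form and 117° in the final form.

B: How tall is the barrier?

A: Barriers count from the starting minimum, in gas-phase electronic energy. The path crosses a saddle point 11.3 kcal/mol above the start. The barrier is that of a single starting conformer.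

B: Where does the path end?

A: The end lies at 0.4 kcal/mol against the start, which counts as level. The forecast of 10.0 kcal/mol for the barrier lay 1.3 kcal/mol too low.

B: What does the ring on C10 do meanwhile?

A: The group joined through C8-C10 turns as well.

B: Which contacts stand out on the way over?

A: Where C8 passes C4, C10···H4 closes to 2.16 Å at the top of the barrier. Where N2 passes C11, the nearest approach is N2···Cl3 at 2.85 Å.

B: Only this passage was computed, not the one that brings C8 past C11.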